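The groups on and next to the reacting atoms can be read off the reaction as drawn: `C[C:7](C#N)=[N+:5]=[N-:3].C1CC[C:6](=[S:4])CC1>>C[C@@:7]1(C#N)[N:5]=[N:3][C:6]2(CCCCC2)[S:4]1`. The step drawn here, read from left to right, is a 1,3-dipolar cycloaddition of a diazo compound to a thiocarbonyl group.

The diazo compound holds a chain of three atoms, C7, N5 and N3, with C7 doubly bonded to N5 and N5 doubly bonded to N3. N5 carries the formal positive charge, and N3, at the end of the chain, carries the formal negative charge. C7 bears two substituents, a methyl group and a cyano group, and no hydrogen. The cyano group is joined to C7 through its carbon atom, and its triple bond is drawn unchanged on both sides of the arrow. The other molecule is cyclohexanethione, a six-membered carbocycle in which the ring carbon C6 carries a doubly bonded sulfur, S4. C6 has two ring methylene groups as neighbours, and S4 is bonded to C6 alone.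

Two bonds form, both between the two molecules. C7-S4 forms, joining the substituted end of the chain to the sulfur, and N3-C6 forms, joining the end nitrogen to the thiocarbonyl carbon. C7-N5 drops to a single bond, and S4-C6 drops to a single bond. The link between N5 and N3 is drawn as a double bond on both sides of the arrow. The product carries no formal charges and holds one new ring of five atoms, made up of S4, C7, N5, N3 and C6. C7 now bears S4 and N5 beside its methyl and cyano groups. C6 now bears S4 and N3 beside its two methylene neighbours, so it is the one atom shared by the new ring and the carbocycle.

Barriers from the separated molecules, in electronic energy, in the gas phase, on geometries optimised at B3LYP-D3(BJ)/def2-SVP. +3.0 kcal/mol: by so much this step's barrier moves from B3LYP-D3(BJ)/def2-SVP, 3.7 kcal/mol, to B3LYP-D3(BJ)/def2-TZVP, 6.7 kcal/mol. The class's own record, 34 steps computed alike: a median move of +3.1 kcal/mol, eight of ten from +2.2 kcal/mol to +4.0 kcal/mol: this step lies inside that span. The barrier at B3LYP-D3(BJ)/def2-SVP with the class's median added came within 0.9 kcal/mol of the barrier at B3LYP-D3(BJ)/def2-TZVP in eight of ten or more of these steps: allow for as much on a next step of the class. For this step the sum is 6.8 kcal/mol and the barrier at B3LYP-D3(BJ)/def2-TZVP 6.7 kcal/mol: 0.1 kcal/mol apart, within the allowance; with nothing added the two barriers lie 3.0 kcal/mol apart; this step is one of the 34 steps counted.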